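In the diene `C/[CH:4]=[CH:1]/[CH:8]=[CH:5]/CO` the terminal carbon C4 carries a methyl group and the other terminal carbon C5 carries a hydroxymethyl group, while the inner pair C1 and C8 bear hydrogen alone. In the aldehyde `c1coc([CH:6]=[O:2])n1` the carbonyl carbon C6 stands directly on the oxazole ring, at the ring carbon between oxygen and nitrogen, and the carbonyl oxygen is O2. The change as drawn is `C/[CH:4]=[CH:1]/[CH:8]=[CH:5]/CO.c1coc([CH:6]=[O:2])n1>>C[C@H:4]1[CH:1]=[CH:8][C@@H:5](CO)[C@@H:6](c2ncco2)[O:2]1`. As drawn, from left to right, this step is a hetero-Diels-Alder reaction of a diene with a heterodienophile.

Reading the two sides against each other, C5-C6 forms and C4-O2 forms. C6-O2 drops to a single bond, C5-C8 and C1-C4 drop to single bonds, and C8-C1 rises to a double bond. The product is a six-membered ring with one oxygen in it; the methyl group stays on C4, the hydroxymethyl group on C5, and the oxazole ring now hangs on C6, next to O2. At the transition state the reacting atoms form a ring of six atoms, and its shape is endo.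

How high is this saddle point, and does its height stay one number when the method or the medium changes? A barrier has a meaning only with its convention attached: here the level is ωB97M-V/def2-TZVP//B3LYP-D3(BJ)/def2-SVP in the gas phase, energies are told in electronic energy and a barrier is measured from the separated molecules, save where something else is named. On this convention the step has a 14.6 kcal/mol barrier in electronic energy above the separated molecules at ωB97M-V/def2-TZVP//B3LYP-D3(BJ)/def2-SVP in the gas phase.

What does the same saddle point give at other levels? The geometries stay untouched, and only the energy evaluation changes. With the saddle point and the minima on both sides kept as optimised at B3LYP-D3(BJ)/def2-SVP, the barrier in electronic energy above the separated molecules in the gas phase comes to 8.1 kcal/mol at B3LYP-D3(BJ)/def2-SVP, 15.0 kcal/mol at M06-2X/def2-TZVP, 17.2 kcal/mol at ωB97X-D/def2-TZVP and 14.6 kcal/mol at ωB97M-V/def2-TZVP. Each shift can also be stated against the level of the geometries themselves. Going from B3LYP-D3(BJ)/def2-SVP to M06-2X/def2-TZVP//B3LYP-D3(BJ)/def2-SVP, in electronic energy in the gas phase, raises the barrier, counted from the separated molecules, by 6.9 kcal/mol. Likewise, going from B3LYP-D3(BJ)/def2-SVP to ωB97X-D/def2-TZVP//B3LYP-D3(BJ)/def2-SVP, in electronic energy in the gas phase, raises the barrier, counted from the separated molecules, by 9.1 kcal/mol.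

The final variation is the medium, with two continuum models for each of two solvents. At B3LYP-D3(BJ)/def2-SVP, in electronic energy, a conductor-like polarizable continuum model of acetonitrile in place of the gas phase raises the barrier, counted from the separated molecules, by 3.0 kcal/mol, and at B3LYP-D3(BJ)/def2-SVP, in electronic energy, the SMD (solvation model based on density) continuum model of acetonitrile in place of the gas phase raises the barrier, counted from the separated molecules, by 3.0 kcal/mol. The second solvent comes next. At B3LYP-D3(BJ)/def2-SVP, in electronic energy, a conductor-like polarizable continuum model of toluene in place of the gas phase raises the barrier, counted from the separated molecules, by 1.7 kcal/mol, and at B3LYP-D3(BJ)/def2-SVP, in electronic energy, the SMD (solvation model based on density) continuum model of toluene in place of the gas phase raises the barrier, counted from the separated molecules, by 1.9 kcal/mol.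

Where does the step lead? The path ends at the ring product. The step has a reaction energy of -21.7 kcal/mol in electronic energy between the minima at the two ends of the path at ωB97M-V/def2-TZVP//B3LYP-D3(BJ)/def2-SVP in the gas phase. The geometry level gives a reaction energy of -16.9 kcal/mol in electronic energy between the minima at the two ends of the path at B3LYP-D3(BJ)/def2-SVP in the gas phase.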